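In `Cl[c:6]1o[cH:5][cH:3][cH:7]1` the ring is made of four carbons and one oxygen. C6 carries the chlorine and is bonded to the ring oxygen; C5, on the other side of that oxygen, carries a hydrogen, and C7 and C3 lie between them. In `COC(=O)[CH:9]=[CH2:4]` the methyl ester group sits on C9, while C4 is an unsubstituted methylene end. The product `COC(=O)[C@H:9]1[C@@:6]2(Cl)O[C@H:5]([CH:3]=[CH:7]2)[CH2:4]1` shows what has to happen. C6-C9 forms and C5-C4 forms, so the carbon with the chlorine becomes joined to the carbon with the ester group. C6-C7 drops to a single bond, C3-C5 drops to a single bond, C9-C4 drops to a single bond, and C7-C3 rises to a double bond. At the transition state the reacting atoms form a ring of six atoms, in the exo arrangement, with the ester partner s-cis. How high is the saddle point, and from which starting point is that height counted? What does each level of theory make of the same geometries? A convention comes before any energy: barriers are counted from the separated molecules; unless something else is named they are given in electronic energy, in the gas phase, at ωB97M-V/def2-TZVP//B3LYP-D3(BJ)/def2-SVP. Under this convention the calculation finds a barrier of 18.6 kcal/mol in electronic energy above the separated molecules at ωB97M-V/def2-TZVP//B3LYP-D3(BJ)/def2-SVP in the gas phase. The two partners also form a complex ahead of the saddle point, and this complex is a second zero for the count. Counted from there, the same saddle point has a barrier of 23.6 kcal/mol in electronic energy above the complex of the two partners at ωB97M-V/def2-TZVP//B3LYP-D3(BJ)/def2-SVP in the gas phase. How far apart do the two zeros lie at the level of the geometry itself? In the optimised structures, counted from the complex of the two partners the barrier in electronic energy at B3LYP-D3(BJ)/def2-SVP in the gas phase is 7.3 kcal/mol higher than counted from the separated molecules. One caution: in a basis of this size each partner borrows the other's basis functions once the two are close, which lowers the complex and the transition state by a few kcal/mol against the separated molecules (basis-set superposition). The level of theory is the next thing that varies while the geometries stay fixed. Side by side, the barrier in electronic energy above the separated molecules in the gas phase, always with the saddle point and the minima on both sides as optimised at B3LYP-D3(BJ)/def2-SVP, comes to 14.1 kcal/mol at B3LYP-D3(BJ)/def2-SVP, 14.0 kcal/mol at B3LYP-D3(BJ)/6-31G(d), 18.6 kcal/mol at M06-2X/def2-TZVP, 21.3 kcal/mol at ωB97X-D/def2-TZVP and 18.6 kcal/mol at ωB97M-V/def2-TZVP. The shifts are counted against the level of the geometry. For the other double-zeta basis, set against B3LYP-D3(BJ)/def2-SVP, B3LYP-D3(BJ)/6-31G(d)//B3LYP-D3(BJ)/def2-SVP moves the barrier, counted from the separated molecules, by 0.1 kcal/mol, which counts as about the same, both in electronic energy in the gas phase. With the first of the triple-zeta functionals, set against B3LYP-D3(BJ)/def2-SVP, M06-2X/def2-TZVP//B3LYP-D3(BJ)/def2-SVP raises the barrier, counted from the separated molecules, by 4.5 kcal/mol, both in electronic energy in the gas phase. For the remaining one, set against B3LYP-D3(BJ)/def2-SVP, ωB97X-D/def2-TZVP//B3LYP-D3(BJ)/def2-SVP raises the barrier, counted from the separated molecules, by 7.2 kcal/mol, both in electronic energy in the gas phase.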